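What is the barrier of the step `C(C)[C@@H]([C@@](OCC(F)(F)F)([NH2+:5]CCC)[O-:10])Cc1cc(c(cc1)OC)CNC(c1ccccc1)=O.c1c[nH:8][c:7](cc1)=[O:3]>>O(c1c(cc(C[C@@H](CC)[C@@]([OH:10])(OCC(F)(F)F)[NH:5]CCC)cc1)CNC(=O)c1ccccc1)C.[OH:3][c:7]1[n:8]cccc1`, and where does H8 stand between N8 and O10 at the transition state?

The forecaster pictured the pyridone as a shuttle bridging the two charged ends of the substrate. The change drawn is a proton relay through 2-pyridone that turns a zwitterionic tetrahedral adduct into the neutral one. In the substrate as drawn, N5 carries a positive charge and O10 a negative one, and both sit on the same carbon, which also bears the trifluoroethoxy group. In the pyridone, H8 sits on N8. Two bonds form, O10-H8 and H5-O3, and two break, N5-H5 and N8-H8. In the products as drawn, no formal charge remains.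

In the gas phase the forecaster expected such a separation of charge to be poorly stabilised. The forecaster judged the reactant to be a shallow, high-lying minimum. The forecaster reasoned that the trifluoroethoxy group would weaken O10 as a base only somewhat. The oxyanion should remain a powerful base in the gas phase, and the nitrogen-hydrogen bond of the pyridone should be fairly acidic. The forecaster inferred that N8-H8 would be stretched in the reactant, with a short contact from H8 to O10. Little motion of the heavy atoms should be needed with the pyridone docked. The forecaster inferred its barrier from these points. The strong contact should hold H8 near the middle of the gap between N8 and O10, slightly closer to N8.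

The measure is gas-phase electronic energy, from the minimum on the reactant side; at the start of the path the molecules form a single complex. Energies and coordinates were computed with a neural network potential named OrbMol v2.

The step has a reaction energy of -2.7 kcal/mol, between the path's two minima, the products lying together as one complex. The climb comes out as a barrier of 4.7 kcal/mol. The blind forecast of 3.0 kcal/mol for the barrier came out 1.7 kcal/mol too low. The start is one located arrangement of the partners, in one conformer, which need not be the lowest.

Now the geometry. The bond orders are Wiberg's, from GFN2-xTB. On the drawn sides, H5 sits on N5 in the reactant and on O3 in the product. The reactant has N5-H5 of length 1.04 Å at the path's start, and the transition state has N5-H5 measuring 1.12 Å in the transition structure. That saddle point also shows a bond order of 0.66 for N5-H5. On the oxygen side of H5 it shows H5-O3 of length 1.45 Å at the saddle point and a bond order of 0.22 for H5-O3. The product carries an H5-O3 distance of 1.00 Å at the product end of the path. Within the pyridone, the transition state has a bond order of 1.37 for O3-C7 at the saddle point.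

On the drawn sides, H8 sits on N8 in the reactant and on O10 in the product. The reactant has N8-H8 of length 1.05 Å at the path's start. The transition state has a bond order of 0.34 for N8-H8 in the transition state and N8-H8 at 1.37 Å at the saddle point. The forecast of 1.20 Å for N8-H8 was 0.17 Å too short.

The product carries O10-H8 at 0.99 Å at the product end of the path. The transition state has a bond order of 0.52 for O10-H8 at the saddle point and O10-H8 at 1.14 Å at the saddle point. The forecast of 1.30 Å for O10-H8 lay 0.16 Å too long. The potential mimics ωB97M-V with def2-TZVPD. The energy of the saddle point was lowered by three tenths of a kcal/mol, a shift fitted to DFT on steps of this kind. Zero-point energy is left out of the electronic energies, while a hydrogen moves in this step.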